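`C[C:8](=[O:9])/[C:4](C)=[C:3](\C)N`

A: What does an amino group in place of a methyl group on C4 do to the closure of an oxygen-containing ring of four atoms?

B: Give me the two reactants.

A: The methyl member is `C[C:8](=[O:9])/[C:4](C)=[C:3](\C)N` and the amino member is `C[C:8](=[O:9])/[C:4](N)=[C:3](\C)N`. All other atoms are alike. For the methyl member the whole step is `C[C:8](=[O:9])/[C:4](C)=[C:3](\C)N>>C[C:8]1=[C:4](C)[C:3](C)(N)[O:9]1`.

B: I read one new bond, C3-O9, which forms. C4-C3 drops to a single bond, C8-C4 rises to a double bond, and C8-O9 drops to a single bond. Where does the varied group sit?

A: On C4. That atom lies in the ring of four reacting atoms. It takes no part in the new bond and is the direct neighbour of C3. Two things are open: how high is each barrier, and how close has O9 come to C3 at each saddle point?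

B: State your convention, then the barriers.

A: Here energies are given in electronic energy at ωB97M-V/def2-TZVP//B3LYP-D3(BJ)/def2-SVP in the gas phase, unless something else is named, and a barrier is counted from the minimum at the reactant end of the path. By the calculation, from the methyl member to the amino member the barrier in electronic energy above the minimum at the reactant end of the path at ωB97M-V/def2-TZVP//B3LYP-D3(BJ)/def2-SVP in the gas phase goes up by 3.6 kcal/mol, from 33.2 kcal/mol to 36.8 kcal/mol.

B: And with the energies of the geometry's own method?

A: The methyl member has a 34.1 kcal/mol barrier in electronic energy above the minimum at the reactant end of the path at B3LYP-D3(BJ)/def2-SVP in the gas phase for the methyl member. The amino member has a 39.4 kcal/mol barrier in electronic energy above the minimum at the reactant end of the path at B3LYP-D3(BJ)/def2-SVP in the gas phase for the amino member.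

B: Where does each step end?

A: At the product minima, the reaction energy in electronic energy between the minima at the two ends of the path at ωB97M-V/def2-TZVP//B3LYP-D3(BJ)/def2-SVP in the gas phase for the methyl member, 21.2 kcal/mol, is lower than that for the amino member, 27.4 kcal/mol.

B: Now the transition states. The only bond that is made is C3-O9, next to the varied carbon. How long is it in each?

A: In the optimised saddle points, C3-O9 at the transition state of the amino member, 2.00 Å, is shorter than that bond at the transition state of the methyl member, 2.09 Å.

B: Where along its path does each saddle point lie?

A: For one, the transition state of the methyl member is early. For the other, the transition state of the amino member is central.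

B: Does the C3-O9 distance go along with the barrier in this pair?

A: In this pair the lower barrier in electronic energy above the minimum at the reactant end of the path at ωB97M-V/def2-TZVP//B3LYP-D3(BJ)/def2-SVP in the gas phase goes with the longer C3-O9 distance at the transition state.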